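`CC(C)O[CH2:1][C:5](=O)[CH:3]=[N+:4]=[N-:7]`

Two bonds have to break and one has to form: C1-C5 breaks, C3-N4 breaks, and C1-C3 is the new bond. In the drawing of `CC(C)O[CH2:1][C:5](=O)[CH:3]=[N+:4]=[N-:7]`, C1 is the methylene carbon that carries the isopropyl ether oxygen, C5 is the carbonyl carbon, and C3 is the carbon that holds the nitrogen pair N4 and N7. So the methylene carbon leaves C5 and lands on C3, and the nitrogen pair departs as `[N:4]#[N:7]`. C5-C3 rises to a double bond, and `CC(C)O[CH2:1][CH:3]=[C:5]=O` ends in a carbon doubly bonded both to C3 and to its oxygen. N4-N7, drawn double in the reactant, is the triple bond of the departing molecule.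

As drawn, from left to right, this step is a Wolff rearrangement.

Reading a result like this, I want to know what the step costs, and the word barrier hides a choice. How high is the climb from the reactant to the saddle point? Does that figure stay where it is once the bare electronic energy gives way to the quantities a chemist plans with? And what becomes of it when the same structures go to other methods?

Barriers are counted from the reactant at its lowest located minimum; unless something else is named they are given in electronic energy, in the gas phase, at ωB97M-V/def2-TZVP//B3LYP-D3(BJ)/def2-SVP. The calculation gives a barrier of 38.6 kcal/mol in electronic energy above the reactant at its lowest located minimum at ωB97M-V/def2-TZVP//B3LYP-D3(BJ)/def2-SVP in the gas phase. That figure is where the walk through the kinds of energy starts.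

Next along the walk stands a barrier of 35.3 kcal/mol in electronic energy with zero-point energy above the reactant at its lowest located minimum at ωB97M-V/def2-TZVP//B3LYP-D3(BJ)/def2-SVP in the gas phase. Then I read a barrier of 35.8 kcal/mol in enthalpy above the reactant at its lowest located minimum at ωB97M-V/def2-TZVP//B3LYP-D3(BJ)/def2-SVP in the gas phase. The quantity I use to judge a reaction comes next, with a barrier of 34.6 kcal/mol in free energy (harmonic, 1 atm) above the reactant at its lowest located minimum at ωB97M-V/def2-TZVP//B3LYP-D3(BJ)/def2-SVP in the gas phase. Change how the soft vibrations are handled and the calculation reports a barrier of 34.8 kcal/mol in free energy (low modes after Grimme, 1 atm) above the reactant at its lowest located minimum at ωB97M-V/def2-TZVP//B3LYP-D3(BJ)/def2-SVP in the gas phase.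

The standard state is the reference concentration at which every species is taken to be present when a free energy is quoted, and for dissolved species it is a fixed amount of substance per volume of liquid. On that concentration footing the figure stands at a barrier of 34.6 kcal/mol in free energy (harmonic, 1 M) above the reactant at its lowest located minimum at ωB97M-V/def2-TZVP//B3LYP-D3(BJ)/def2-SVP in the gas phase. The soft-vibration treatment on the same footing brings a barrier of 34.8 kcal/mol in free energy (low modes after Grimme, 1 M) above the reactant at its lowest located minimum at ωB97M-V/def2-TZVP//B3LYP-D3(BJ)/def2-SVP in the gas phase.

All of that came from one method. What do other methods say about the very same structures? Keeping the structures of the saddle point and of the minima on both sides as B3LYP-D3(BJ)/def2-SVP gave them, the barrier in electronic energy above the reactant at its lowest located minimum in the gas phase is 46.1 kcal/mol at B3LYP-D3(BJ)/def2-SVP, 41.9 kcal/mol at M06-2X/6-311+G(d,p), 42.4 kcal/mol at M06-2X/def2-TZVP, 43.2 kcal/mol at ωB97X-D/def2-TZVP and 38.6 kcal/mol at ωB97M-V/def2-TZVP. The method that supplied the geometries is the reference for the remaining comparisons. Measured against it, in electronic energy in the gas phase, the change from B3LYP-D3(BJ)/def2-SVP to M06-2X/6-311+G(d,p)//B3LYP-D3(BJ)/def2-SVP lowers the barrier, counted from the reactant at its lowest located minimum, by 4.2 kcal/mol. Staying with the same functional and its other basis set, in electronic energy in the gas phase, the change from B3LYP-D3(BJ)/def2-SVP to M06-2X/def2-TZVP//B3LYP-D3(BJ)/def2-SVP lowers the barrier, counted from the reactant at its lowest located minimum, by 3.7 kcal/mol. Last in the line, in electronic energy in the gas phase, the change from B3LYP-D3(BJ)/def2-SVP to ωB97X-D/def2-TZVP//B3LYP-D3(BJ)/def2-SVP lowers the barrier, counted from the reactant at its lowest located minimum, by 2.9 kcal/mol.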